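`C[C:5](F)=[C:1]=O.COC(=O)OC[CH:2]=[O:3]>>COC(=O)OC[C@H:2]1[C@:5](C)(F)[C:1](=O)[O:3]1`

`CO[C:5](C)=[C:1]=O.COC(=O)OC[CH:2]=[O:3]>>COC(=O)OC[C@@H:2]1[C@@:5](C)(OC)[C:1](=O)[O:3]1`

Taken from left to right as drawn, the one reaction is a [2+2] cycloaddition of a ketene with a carbonyl compound to a beta-lactone and so is the other.

One swap separates the two: C5 carries a fluorine atom in the fluoro member and a methoxy group, bonded through its oxygen, in the methoxy member. On the left-hand side of each reaction stand two molecules. One is the ketene, with C5 double-bonded to C1, and this is the molecule that differs between the fluoro member and the methoxy member. The other is the aldehyde they share, with C2 double-bonded to O3; a methylene on C2 leads through oxygen to a methyl carbonate. On the right-hand side of each stands one molecule, a beta-lactone with a four-membered ring. That ring runs C1, C5, C2, O3. The right-hand side has two bonds that the left-hand side lacks: C5-C2 forms and C1-O3 forms. Two double bonds are gone: C5-C1 drops to a single bond and C2-O3 drops to a single bond. The changed group sits directly on an atom whose bonds change, on both sides: on the left on the ketene carbon C5, on the right on the ring carbon C5, now bonded to C1 and C2.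

Reaction energies are ranked with their signs, the more negative being the lower, and not ranked at 1.0 kcal/mol or less apart; one definition serves both members: right-hand side less left-hand side, taken between the separate, relaxed molecules of the two sides; the level B3LYP-D3(BJ)/def2-SVP and the gas phase are common to the four reaction energies; structures are not part of the comparison: reactants and products are those of B3LYP-D3(BJ)/def2-SVP, and so are the harmonic frequencies; the conditions behind a free energy are an ideal gas at 1 atm for each molecule, and 298.15 K; both reactions join two molecules into one; the entropy lost with the free motion of two molecules enters only the free energy, with a plus sign.

In electronic energy the fluoro member shows a reaction energy of -46.4 kcal/mol, the methoxy member one of -43.4 kcal/mol: the fluoro member is lower in reaction energy by 3.0 kcal/mol.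

In free energy the reaction energy of the fluoro member is -28.5 kcal/mol and that of the methoxy member -25.0 kcal/mol; the fluoro member's reaction energy is the lower of the two, by 3.5 kcal/mol.

The difference, the methoxy member's reaction energy less the fluoro member's, is itself a reaction energy: that of a formal exchange, the methoxy member's reaction run forwards and the fluoro member's run backwards.

From electronic energy to free energy, +17.9 kcal/mol is the shift of the fluoro member's reaction energy and +18.4 kcal/mol that of the methoxy member's; that takes the difference from +3.0 kcal/mol to +3.5 kcal/mol: a change of 0.5 kcal/mol.

For 461 pairs from 357 reactions of the class, the median sizes are 18.1 kcal/mol for the shift of a reaction energy and 0.3 kcal/mol for the change of a difference; in eight pairs out of ten the change stays at 0.7 kcal/mol or less; a lower member is named in electronic energy in 393 pairs; in free energy that member stays lower in 378, gives way in none, and the call is too close in 15; this pair was itself counted.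

Given a further pair from this class, the difference in electronic energy is kept as the estimate in free energy, with 0.7 kcal/mol either way covering eight cases out of ten; the lower member stays the lower in 378 of 393 pairs that can be ranked; for a single reaction energy the median shift is 18.1 kcal/mol, two times the difference's 0.3 kcal/mol or more; what is measured is the change of the kind of energy, not the error of the harmonic treatment.

This pair's own difference changes by 0.5 kcal/mol between the two settings, within the rule's 0.7 kcal/mol; in electronic energy as in free energy, the lower reaction energy belongs to the fluoro member.

How often such an estimate holds was counted on some computed cases of the class; for further cases it may hold less often.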